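The frontier orbital energies of the two molecules are the place to begin, and the molecules need their names for that. Partner A is `[CH2:1]=[CH:7][C:9](=[CH2:4])C(F)(F)F`, which bears C1, C4, C7 and C9, and partner B is `C/[CH:8]=[CH:3]\C(=O)CC`, which bears C3 and C8. The calculation places the HOMO of partner A at -7.2 eV at B3LYP-D3(BJ)/def2-SVP and the LUMO of partner A at -1.5 eV at B3LYP-D3(BJ)/def2-SVP. Partner B has the HOMO of partner B at -6.6 eV at B3LYP-D3(BJ)/def2-SVP and the LUMO of partner B at -1.6 eV at B3LYP-D3(BJ)/def2-SVP.

Each molecule offers one occupied and one empty frontier orbital, and each of the two pairings spans its own gap. Which pairing has the narrower one? The gap from the HOMO of partner B to the LUMO of partner A at B3LYP-D3(BJ)/def2-SVP, 5.0 eV, is smaller than the gap from the HOMO of partner A to the LUMO of partner B at B3LYP-D3(BJ)/def2-SVP, 5.6 eV.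

What do these two molecules make when they meet? The step as drawn runs `FC(F)(F)[C:9]([CH:7]=[CH2:1])=[CH2:4].CCC(=O)/[CH:3]=[CH:8]\C>>CCC(=O)[C@@H:3]1[CH2:1][CH:7]=[C:9](C(F)(F)F)[CH2:4][C@@H:8]1C`. As drawn, from left to right, this step is a Diels-Alder reaction.

Reading the two sides atom by atom, C1-C3 and C4-C8 form, and a six-membered ring closes. C7-C9 rises to a double bond. C1-C7, C9-C4 and C3-C8 each drop to a single bond. The substituents stand on the reacting atoms themselves: C9 carries the trifluoromethyl group, C3 the propanoyl group and C8 a methyl group, while C1 and C4 are methylene ends. With three of these atoms substituted, do the two new bonds stand alike at the transition state, and how long are they there?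

In this endo transition state the reacting atoms form a ring of six atoms, and the optimised structure has C1-C3 at 2.41 Å and C4-C8 at 2.12 Å at the transition state.

Length alone leaves open how far each bond has changed, and that question needs a yardstick: by bond order is meant the Wiberg bond order in the IAO basis, by charge the IAO charge, at B3LYP-D3(BJ)/def2-SVP. C1-C3 has made 28% of its change in bond order at the transition state, and C4-C8 has made 42% of its change in bond order. On average the two forming bonds stand at 35% of their change in bond order. The pair shows a synchronicity of 0.80 at the transition state.

What has become of the bonds that were drawn double? The same structure has C1-C7 with a bond order of 1.56 at the transition state, C9-C4 with a bond order of 1.43 and C3-C8 with a bond order of 1.43. Between C7 and C9, the bond that ends up double, there is C7-C9 with a bond order of 1.33.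

Where does this point lie between the two ends of the path? The transition state is early, and the path has a single stage.

Which partner gives electrons on the way there? Partner A has given up 0.03 e of charge at the transition state, and partner B has taken up 0.03 e of charge at the transition state.

Now the energies. Here the level is ωB97M-V/def2-TZVP//B3LYP-D3(BJ)/def2-SVP in the gas phase, energies are told in electronic energy and a barrier is measured from the separated molecules, save where something else is named. How high is the climb to this structure? The calculation gives an 18.6 kcal/mol barrier above the separated molecules, in electronic energy at ωB97M-V/def2-TZVP//B3LYP-D3(BJ)/def2-SVP in the gas phase.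

What does it cost to bend each partner into shape? The electronic distortion energy of partner B at B3LYP-D3(BJ)/def2-SVP in the gas phase, 12.0 kcal/mol, is smaller than that of partner A, 18.2 kcal/mol. The contact between the bent partners enters as well: the 18.2 kcal/mol of electronic energy to distort partner A, the 12.0 kcal/mol of electronic energy to distort partner B and the electronic interaction energy of -18.0 kcal/mol between them add up to the barrier of 12.2 kcal/mol in electronic energy above the separated molecules at B3LYP-D3(BJ)/def2-SVP in the gas phase.

Where does the step end, once the ring is closed and the product has relaxed? The last figure on the path is a reaction energy that comes to -49.5 kcal/mol between the separate, relaxed molecules of the two sides, in electronic energy at ωB97M-V/def2-TZVP//B3LYP-D3(BJ)/def2-SVP in the gas phase.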